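Look at the reaction as drawn and ask what sits at the reacting atoms: `C[CH:1]=[CH2:3].C=[C:5]=[C:8](O)[CH2:4]O>>C=[C:5](/[C:8](O)=[CH:4]\O)[CH:1](C)[CH3:3]`. In propene, C1 carries a methyl group and C3 is a methylene end. The other molecule is an allene with two hydroxyl groups: C5 is its central carbon and carries a methylene end, C8 carries one hydroxyl group, and C4, joined to C8, carries the other hydroxyl group and H4. What changes in this step is this: a carbon-carbon bond forms, a carbon-hydrogen bond forms, a carbon-hydrogen bond breaks, a carbon-carbon single bond becomes a double bond and two carbon-carbon double bonds become single bonds; the class of this step holds steps that start from two molecules, taken from a public data set and computed anew, that share one pattern of such changes with it. The sorting looks at the changing bonds and at which of them share an atom, at nothing beyond in the molecules; the members hold up to 10 non-hydrogen atoms. Which bonds does this mean for you here? C1-C5 forms and joins the two molecules. What becomes of H4? C4-H4 breaks and C3-H4 forms in the same step. C1-C3 drops to a single bond, C8-C5 drops to a single bond, and C8-C4 rises to a double bond. At the saddle point the reacting atoms C1, C3, H4, C4, C8 and C5 form a ring of six atoms. And what do you find new in the product? C5 now bears an isopropyl group, and the two hydroxyl groups stand on the new double bond between C8 and C4. Both barriers are electronic energies in the gas phase, counted from the separated molecules, on geometries from B3LYP-D3(BJ)/def2-SVP. From M06-2X/def2-TZVP to ωB97M-V/def2-TZVP this step's barrier goes from 33.1 kcal/mol to 32.9 kcal/mol: by -0.2 kcal/mol. In its class, 41 steps computed alike, the same change comes to +1.1 kcal/mol in the median and to between +0.5 kcal/mol and +1.5 kcal/mol in eight of ten: this step lies under the lower end of that span. What carries over to a next step computed alike is the barrier at M06-2X/def2-TZVP plus the class's median, with an allowance of 0.6 kcal/mol, as an estimate of the barrier at ωB97M-V/def2-TZVP: of the steps counted, eight of ten or more bear that out. Taken as it is, this step's barrier at M06-2X/def2-TZVP misses the one at ωB97M-V/def2-TZVP by 0.2 kcal/mol; once the median is added the distance is 1.3 kcal/mol (the sum: 34.2 kcal/mol): outside the allowance; for this one step adding the median widens the miss. This step is one of the 41 steps counted.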